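What barrier does the step `CC(=O)c1ccc(-c2cc[c:1]([N+:5]#[C-:3])cc2)cc1>>CC(=O)c1ccc(-c2cc[c:1]([C:3]#[N:5])cc2)cc1` have, and how far does that barrier vary for one and the same saddle point?

One bond has to be made and one has to be broken: C1-C3 forms and C1-N5 breaks. In the reactant, C1 is a ring carbon that carries the isocyano group through its nitrogen, N5. C3 is the terminal carbon of that group, joined to N5 by a triple bond, and as drawn N5 has a formal positive charge and C3 a formal negative charge. In the product, C1 carries C3, and C3 is joined to N5 by a triple bond, with N5 now the terminal atom and neither atom bearing a formal charge. The pair of atoms stays connected on both sides of the arrow, and a triple bond between them is drawn in each structure. C1 has exactly one bond to the pair in each structure, and its partner within the pair changes from N5 to C3. The reactant is an isocyanide, the product is a nitrile, and the two structures are isomers.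

Nothing else in the drawing changes. The skeleton holds two six-membered rings joined by a single carbon-carbon bond. One ring carries the acetyl group para to that link, and the other ring carries the group that rearranges, also para to that link. No hydrogen moves, and the acetyl group keeps all its bonds. The step therefore concerns one ring carbon and the two atoms of the group on it. The number asked for is the energy it costs to pass C1 from N5 to C3 along the path between the two minima.

Energies are electronic, at B3LYP-D3(BJ)/def2-SVP; the barrier is counted from the minimum at the reactant end of the path; each number in a solvent rests on single points at the gas-phase geometries and is set against the gas phase; 0.5 kcal/mol or less counts as about the same. For this step the calculation finds a barrier of 42.0 kcal/mol in the gas phase. In the conductor-like model acetonitrile raises the barrier by 0.3 kcal/mol and toluene raises it by 0.2 kcal/mol: both count as about the same as in the gas phase. In SMD acetonitrile lowers the barrier by 0.5 kcal/mol and toluene lowers it by 0.3 kcal/mol: both count as about the same as in the gas phase. The two continuum models part most for acetonitrile: SMD gives a barrier 0.8 kcal/mol lower than the conductor-like model. By charge is meant the IAO charge. The labelled atoms are, as drawn, the ring carbon C1, the isocyano nitrogen N5 and the isocyano carbon C3, and at them the bond C1-C3 forms and the bond C1-N5 breaks. The labelled atoms bear about as much charge, whatever its sign, at the transition state as at the reactant end of the path. In every 100 steps computed alike whose labelled atoms bear about as much charge, signs aside, at the transition state, acetonitrile in the conductor-like model lowers the barrier in 48, raises it in 17 and leaves it about the same in 35: this step belongs to the 35 with about the same barrier; in SMD acetonitrile leaves this step's barrier about the same.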